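`C[C@:6](N)([OH:1])[CH2:4][C:5]#N`

Notes to self on the cyanate-type fragmentation. Bookkeeping of bonds: O1-C5 forms, C4-C5 breaks, C6-O1 breaks, and C6-C4 rises to a double bond. The full labelled step is `C[C@:6](N)([OH:1])[CH2:4][C:5]#N>>C[C:6](N)=[CH2:4].N#[C:5][OH:1]`.

Reading the reactant `C[C@:6](N)([OH:1])[CH2:4][C:5]#N`: C6 is the quaternary carbon. It carries a methyl group, an amino group, the hydroxyl oxygen O1 and the methylene C4. C4 in turn holds the nitrile carbon C5. So O1 and C5 sit on neighbouring carbons of the chain, two atoms apart through C6 and C4. For the step to go, O1 has to leave C6 and attach to C5, while C5 lets go of C4. What stays on the carbon side is `[CH2:4]=[C:6](C)N`, with the amino group and the methyl group still on C6. What leaves is `N#[C:5][OH:1]`, where O1 keeps its hydrogen and C5 keeps its triple bond to nitrogen.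

At the saddle point the reacting atoms O1, C5, C4 and C6 form a ring of four atoms. All four bond changes happen in the same step.

Questions for later review. How high is the climb to that four-membered arrangement? How does the number move when the energy is re-evaluated at another level on the same optimised structures? Does the dispersion correction matter for the barrier here?

Convention before any energy: the level is B3LYP-D3(BJ)/def2-SVP in the gas phase and the energies are given in electronic energy, unless something else is named; a barrier is counted from the minimum at the reactant end of the path.

Start with the geometry's own level. The calculation finds a barrier in electronic energy above the minimum at the reactant end of the path at B3LYP-D3(BJ)/def2-SVP in the gas phase that comes to 60.9 kcal/mol. The products' end of the path lies at an 18.4 kcal/mol reaction energy in electronic energy between the minima at the two ends of the path at B3LYP-D3(BJ)/def2-SVP in the gas phase.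

Next, the same level with the dispersion term taken off. That single point yields a barrier in electronic energy above the minimum at the reactant end of the path at B3LYP/def2-SVP//B3LYP-D3(BJ)/def2-SVP in the gas phase that comes to 60.9 kcal/mol. On the dispersion question, at B3LYP-D3(BJ)/def2-SVP, in electronic energy, the D3(BJ) dispersion term moves the barrier, counted from the minimum at the reactant end of the path, by 0.0 kcal/mol, which counts as about the same. The reaction energy there is a 17.8 kcal/mol reaction energy in electronic energy between the minima at the two ends of the path at B3LYP/def2-SVP//B3LYP-D3(BJ)/def2-SVP in the gas phase.

Then on to the next level by name. Here I get a barrier in electronic energy above the minimum at the reactant end of the path at M06-2X/def2-TZVP//B3LYP-D3(BJ)/def2-SVP in the gas phase that comes to 69.2 kcal/mol. As a shift, set against B3LYP-D3(BJ)/def2-SVP, M06-2X/def2-TZVP//B3LYP-D3(BJ)/def2-SVP raises the barrier, counted from the minimum at the reactant end of the path, by 8.3 kcal/mol, both in electronic energy in the gas phase. The two ends of the path are separated by a 23.7 kcal/mol reaction energy in electronic energy between the minima at the two ends of the path at M06-2X/def2-TZVP//B3LYP-D3(BJ)/def2-SVP in the gas phase.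

One level remains. The computed result is a barrier in electronic energy above the minimum at the reactant end of the path at ωB97M-V/def2-TZVP//B3LYP-D3(BJ)/def2-SVP in the gas phase that comes to 65.9 kcal/mol. It goes with a 24.7 kcal/mol reaction energy in electronic energy between the minima at the two ends of the path at ωB97M-V/def2-TZVP//B3LYP-D3(BJ)/def2-SVP in the gas phase. For the comparison with the starting point, set against B3LYP-D3(BJ)/def2-SVP, ωB97M-V/def2-TZVP//B3LYP-D3(BJ)/def2-SVP raises the barrier, counted from the minimum at the reactant end of the path, by 5.0 kcal/mol, both in electronic energy in the gas phase.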